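`CC[C:1]#[N+:8][N-:3]C.CC(=O)[C:2](C)=[CH2:4]`

Five atoms, and I take none of them on trust: C1, N8, N3, C2 and C4 make up the ring in which the bonds change. The step as drawn is `CC[C:1]#[N+:8][N-:3]C.CC(=O)[C:2](C)=[CH2:4]>>CC[C:1]1=[N:8][N:3](C)[C@@:2](C)(C(C)=O)[CH2:4]1`.

The step drawn here, read from left to right, is a 1,3-dipolar cycloaddition of a nitrile imine to an alkene.

Check the drawing atom by atom. In `CC[C:1]#[N+:8][N-:3]C`, C1 carries an ethyl group and is triply bonded to N8, which bears the formal positive charge. N3 bears the formal negative charge and a methyl group. In `[CH2:4]=[C:2](C)C(C)=O`, C4 is a methylene end, doubly bonded to C2, and C2 carries a methyl group and an acetyl group. Two bonds form: C1-C4 and N3-C2. They close a five-membered ring in `CC[C:1]1=[N:8][N:3](C)[C@@:2](C)(C(C)=O)[CH2:4]1`, where C1 is doubly bonded to N8 and the formal charges are gone. C4-C2 drops to a single bond. C1-N8 is drawn triple on the left and double on the right, and N8-N3 is drawn single on both sides.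

Now the numbers need a footing: read every energy as electronic energy at B3LYP-D3(BJ)/def2-SVP in the gas phase unless the sentence names something else, and every barrier as measured from the complex of the two partners. For the bonds, bond orders are Wiberg bond orders in the IAO basis.

How far apart are C1 and C4, and N3 and C2, at a point near the start of the stretch? Once 2% of the stretch of the path in which the bonds change lies behind, the electronic energy at B3LYP-D3(BJ)/def2-SVP in the gas phase has come to 2.5 kcal/mol above the complex of the two partners; C1-C4 measures 2.66 Å (bond order 0.08), N3-C2 measures 2.78 Å (0.05).

Where does the transition state lie? The transition state is reached at 26% of the stretch of the path in which the bonds change.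

How high does it stand? The calculation assigns it a 4.2 kcal/mol barrier above the complex of the two partners, in electronic energy at B3LYP-D3(BJ)/def2-SVP in the gas phase. Beside that stands a 6.5 kcal/mol barrier above the complex of the two partners, in electronic energy at ωB97M-V/def2-TZVP//B3LYP-D3(BJ)/def2-SVP in the gas phase.

How far have the two forming bonds come at that saddle point? Early or late is judged here by the bond orders: on average the two forming bonds have come 19% of their way at the transition state (early under 40%, late over 60%), which makes it early; the place on the way, in per cent of the stretch, is a second measure. The transition state is s-trans: the non-reacting carbonyl group on C2 has its oxygen on the side of its bond to C2 away from the double bond C4-C2.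

Do C1-C4 and N3-C2 change together, or one after the other? Along the path C1-C4 changes before N3-C2. And where does each reach the halfway mark of its change? C1-C4 has made half of its change by 41% of the stretch of the path in which the bonds change, and N3-C2 has made half of its change by 63% of that stretch. The path has a single stage.

What do C1-C4 and N3-C2 measure near the close of the stretch? Once 96% of the stretch of the path in which the bonds change lies behind, the electronic energy at B3LYP-D3(BJ)/def2-SVP in the gas phase has come to 41.4 kcal/mol below the complex of the two partners; C1-C4 measures 1.53 Å (bond order 0.98), N3-C2 measures 1.70 Å (0.82).

At 96% of that stretch the path is not yet at its end: the energy there lies 12.7 kcal/mol above the minimum at the product end of the path. The step as a whole has a -54.1 kcal/mol reaction energy between the minima at the two ends of the path, in electronic energy at B3LYP-D3(BJ)/def2-SVP in the gas phase.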